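`Fc1ccc([N:8]=[N+:1]=[N-:4])cc1.CS[C:7]#[C:2]C`

Two bonds form in this reaction, N8-C7 and N4-C2, and none breaks; what gives way is bond order, in N8-N1 and N1-N4 of the azide and in C7-C2 of the alkyne, all of which remain in the product as ring bonds. The whole change is written `Fc1ccc([N:8]=[N+:1]=[N-:4])cc1.CS[C:7]#[C:2]C>>CS[c:7]1[n:8](-c2ccc(F)cc2)[n:1][n:4][c:2]1C`.

The azide is `Fc1ccc([N:8]=[N+:1]=[N-:4])cc1`. Its chain of three nitrogens runs from N8, which carries the aryl ring, through the central N1, drawn with a formal positive charge, to the terminal N4, drawn with a formal negative charge. The aryl ring is a benzene ring with a fluorine para to N8, and the azide has no other substituent.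

The alkyne is `CS[C:7]#[C:2]C`, an internal alkyne with different groups at its two ends. C7 bears a methylthio group, attached through sulfur, and C2 bears a methyl group. Neither alkyne carbon carries a hydrogen.

The product, `CS[c:7]1[n:8](-c2ccc(F)cc2)[n:1][n:4][c:2]1C`, is a triazole: a five-membered ring of C7, N8, N1, N4 and C2, with three nitrogens in a row and two carbons. Each group stays on the atom that held it in the reactants: the para-fluorophenyl ring on N8, the methylthio group on C7 and the methyl group on C2. The aryl group and the methylthio group therefore stand on neighbouring ring atoms, and the methyl group stands on the ring carbon next to N4. N1 and N4 carry no substituent, and the formal charges of the azide are gone from the product as drawn.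

A card of this reaction's class is counted over 56 reactions that we have computed ourselves, each with a path that joins its two ends; each is, as drawn, a 1,3-dipolar cycloaddition of an azide to an alkyne; all of them pair an azide with an internal alkyne or ethyne; of this reaction the same holds, and the card was counted without it. Energies are electronic energies at ωB97M-V/def2-TZVP//B3LYP-D3(BJ)/def2-SVP in the gas phase; a barrier counts from the separated molecules. Eight of ten barriers of the card lie between 15.1 kcal/mol and 21.6 kcal/mol; the median, 20.0 kcal/mol, is the estimate for this reaction. With each member left out in turn, the median of the others misses its barrier by 2.0 kcal/mol on the mean and comes within two kcal/mol for 75% of them. Calculated, this reaction's barrier is 20.4 kcal/mol. That lies inside the span of the card's middle eight tenths. The estimate came out 0.4 kcal/mol too low, a miss smaller than the card's mean error of 2.0 kcal/mol. At the saddle point, for N8-C7 the card's middle eight tenths run from 2.15 Å to 2.30 Å; the median of all, 2.23 Å, is the estimate; the calculated length, 2.27 Å, lies 0.04 Å from it; for N4-C2 the card's middle eight tenths run from 2.12 Å to 2.25 Å; the median of all, 2.16 Å, is the estimate; the calculated length, 2.09 Å, lies 0.07 Å from it. Which of the two forming bonds is the longer, the estimate has right: N8-C7. As judged by how far its bonds have changed, the saddle point is early.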